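Which groups sit on the reacting atoms of `O=[C:3]=[CH2:2].C[Si](C)(C)[C:9](C)=[C:6]=O>>C[Si](C)(C)[C@:9]1(C)[C:3](=O)[CH2:2][C:6]1=O`? The step drawn here, read from left to right, is a [2+2] cycloaddition of two ketenes to a cyclobutane-1,3-dione.

What does each molecule bring? One ketene is unsubstituted: C2 is a methylene end with two hydrogens, joined by a double bond to C3, and C3 carries a double-bonded oxygen and nothing else. The other ketene is disubstituted at the matching end: C9 bears a methyl group and a trimethylsilyl group, attached through its silicon atom. A double bond links C9 to C6, and C6 carries the oxygen.

Which atoms become joined? Each ketene offers one carbonyl carbon and one terminal carbon, and the labels pair them crosswise. The methylene end of one molecule bonds to the carbonyl carbon of the other, and the substituted end of the other bonds to the remaining carbonyl carbon. Two bonds form: C2-C6 and C3-C9.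

What becomes of the double bonds between carbons? C2-C3 drops to a single bond, and C9-C6 drops to a single bond. Each carbon-oxygen double bond stands in the product as it stands in its ketene.

Does anything leave or change place? The product holds every atom of both ketenes. Each hydrogen and each substituent stays on the atom that bore it in the ketene.

What is new in the product? It is a four-membered ring that runs C9, C3, C2, C6, with the two carbonyl groups at opposite corners. C2 is now a methylene group between C3 and C6, and C9 is a quaternary carbon that bears the methyl group and the trimethylsilyl group between the same two carbonyl carbons.

Counted from the separated molecules; in this class two molecules meet at the saddle point; all at B3LYP-D3(BJ)/def2-SVP, geometries and harmonic frequencies too, as ideal gases at 298.15 K and 1 atm each. From electronic to Gibbs free energy a barrier adds three changes: zero-point energy, thermal enthalpy, and entropy times minus the temperature. This reaction's barrier: 24.7 kcal/mol in electronic energy, 38.7 kcal/mol in free energy; the correction is +14.0 kcal/mol. The entropy term alone comes to +13.4 kcal/mol: at the saddle point two molecules move as one unit, and free motion has turned into vibration. Over 99 counted reactions of the class: a median of +13.8 kcal/mol, +12.9 kcal/mol to +14.7 kcal/mol for four in five; here it lies inside that range. What to try on a further reaction of the class: add 13.8 kcal/mol, allow a margin of 0.9 kcal/mol; at least four cases in five stayed inside that. 24.7 kcal/mol plus 13.8 kcal/mol makes 38.5 kcal/mol; computed: 38.7 kcal/mol; the gap, 0.2 kcal/mol, lies inside the margin.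

How often such an estimate holds was counted on some computed cases of the class; for further cases it may hold less often.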